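`O=C1CC[N+:6](=[CH2:9])[N-:4]1.C[Si](C)(C)[C:3]#[CH:5]>>C[Si](C)(C)[C:3]1=[CH:5][CH2:9][N:6]2CCC(=O)[N:4]21`

`O=C1CC[N+:6](=[CH2:9])[N-:4]1.CC(C)(C)[C:3]#[CH:5]>>CC(C)(C)[C:3]1=[CH:5][CH2:9][N:6]2CCC(=O)[N:4]21`

Read from left to right, both reactions drawn here are of one class: each is a 1,3-dipolar cycloaddition of an azomethine imine to an alkyne.

The single change between the two structures is the group on C3 of the alkyne: the trimethylsilyl member has a silicon atom with three methyl groups bonded there, the tert-butyl member a carbon atom with three methyl groups. The azomethine imine is one and the same molecule in both members: a five-membered ring that holds a carbonyl group and two bonded nitrogens, N4 and N6. N4 carries the negative formal charge and is bonded to the carbonyl carbon; N6 carries the positive formal charge and a double bond to C9, a methylene end outside the ring. The alkyne has a hydrogen on C5 and the changed group on C3. In both reactions two bonds form, C9-C5 and N4-C3, and none breaks as drawn. C9-N6 drops to a single bond, and C5-C3 drops to a double bond. The changed group stands directly on a reacting atom, C3, which takes the new bond to N4. Each product is neutral, with two five-membered rings that share N4 and N6; the new ring runs N4, C3, C5, C9, N6 and keeps the group on C3.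

The barriers are given in electronic energy, in the gas phase; at 1.0 kcal/mol or less a gap counts as too close to call; each structure is the one optimised at B3LYP-D3(BJ)/def2-SVP, whatever the level of its energy; a barrier means, for both members, the height above the separated molecules.

The trimethylsilyl member comes to a barrier of 8.7 kcal/mol at M06-2X/def2-TZVP, the tert-butyl member to one of 10.8 kcal/mol: the two lie 2.1 kcal/mol apart, and the trimethylsilyl member has the lower barrier.

At ωB97M-V/def2-TZVP one finds a barrier of 7.7 kcal/mol for the trimethylsilyl member and of 9.6 kcal/mol for the tert-butyl member: the two lie 1.9 kcal/mol apart, and the trimethylsilyl member has the lower barrier.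

Set against M06-2X/def2-TZVP, ωB97M-V/def2-TZVP moves the trimethylsilyl member's barrier by -1.0 kcal/mol and the tert-butyl member's by -1.2 kcal/mol; the gap between the two, counted as the tert-butyl member's barrier less the trimethylsilyl member's, changes from +2.1 kcal/mol to +1.9 kcal/mol, by 0.2 kcal/mol.

With 158 pairs of 167 reactions of this class counted, a single barrier moves by a median of 1.0 kcal/mol, the gap of a pair by a median of 0.2 kcal/mol, signs left aside; eight of ten gaps stay within 0.3 kcal/mol; 119 of the pairs have a gap that is called at M06-2X/def2-TZVP: at ωB97M-V/def2-TZVP the order is kept in 119 of these, turned round in none and too close to call in none; this pair is one of those counted.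

When a further pair of the class is taken up, the gap at M06-2X/def2-TZVP stands for the gap at ωB97M-V/def2-TZVP, give or take 0.3 kcal/mol in eight cases of ten; a barrier by itself moves by 1.0 kcal/mol in the median, at least twice as far as a gap (0.2 kcal/mol); how true either level is lies outside these numbers.

Worked on this pair: a move of 0.2 kcal/mol, within the allowance of 0.3 kcal/mol; the pair's order holds: the trimethylsilyl member has the lower barrier at M06-2X/def2-TZVP and at ωB97M-V/def2-TZVP.

How often such an estimate holds was counted on some computed cases of the class; for further cases it may hold less often.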